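`CC[N:6]=[N+:8]=[N-:4].C[C:7](C)=[CH:1]OC(F)(F)F`

What does exchanging the trifluoromethoxy group on C1 for a nitro group do to the barrier and the transition state of this azide addition?

In `C[C:7](C)=[CH:1]OC(F)(F)F` the alkene carbon C1 carries the trifluoromethoxy group through its oxygen, along with one hydrogen, and its neighbour C7 carries two methyl groups. In `C[C:7](C)=[CH:1][N+](=O)[O-]` the same carbon C1 carries the nitro group through its nitrogen, and C7 is unchanged. The azide `CC[N:6]=[N+:8]=[N-:4]` has its ethyl group on N6, and N4 is its terminal nitrogen. The reaction as drawn for the trifluoromethoxy member is `CC[N:6]=[N+:8]=[N-:4].C[C:7](C)=[CH:1]OC(F)(F)F>>CC[N:6]1[N:8]=[N:4][C@@H:1](OC(F)(F)F)[C:7]1(C)C`; the nitro member differs only in the group on C1. Two bonds form, N6-C7 and N4-C1. The varied group sits directly on C1, an atom that gains a bond, and next to C7, which gains the other.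

From these structures the forecaster reasoned that the azide's occupied orbital should interact with the alkene's empty orbital. The nitro group was expected to pull electron density out of the double bond and to lower that empty orbital. The trifluoromethoxy group should withdraw inductively but donate weakly through its oxygen, and it should leave the alkene closer to an ordinary olefin. The forecaster concluded that the nitro member would have the lower barrier, and it judged that a definite gap would separate the two members.

Unless something else is named, an energy here is an electronic energy at ωB97M-V/def2-TZVP on geometries from B3LYP-D3(BJ)/def2-SVP in the gas phase and a barrier is counted from the separated molecules. On the direction of the change, the blind forecast that the nitro member would have the lower barrier holds: the barrier in electronic energy above the separated molecules at ωB97M-V/def2-TZVP//B3LYP-D3(BJ)/def2-SVP in the gas phase for the trifluoromethoxy member, 22.8 kcal/mol, is higher than that for the nitro member, 17.8 kcal/mol. As for the size, the blind forecast of 4.0 kcal/mol for the gap by which the nitro member would lie below the other, both barriers taken in electronic energy above the separated molecules at ωB97M-V/def2-TZVP//B3LYP-D3(BJ)/def2-SVP in the gas phase, came out 1.0 kcal/mol too small, which counts as a hit. From one member to the other, the barrier in electronic energy above the separated molecules at ωB97M-V/def2-TZVP//B3LYP-D3(BJ)/def2-SVP in the gas phase of the nitro member lies 5.0 kcal/mol below that of the trifluoromethoxy member.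

The next question concerns each transition state, bond by bond. Bond orders are Wiberg bond orders in the IAO basis, at B3LYP-D3(BJ)/def2-SVP. The group was changed on C1, and the bond that ends there is N4-C1. N4-C1 at the transition state of the nitro member, 2.17 Å, is longer than that bond at the transition state of the trifluoromethoxy member, 2.12 Å. The other new bond ends at C7, the neighbouring carbon with the two methyl groups. There, N6-C7 at the transition state of the nitro member, 2.07 Å, is shorter than that bond at the transition state of the trifluoromethoxy member, 2.17 Å.

Each member can then be read on its own. Within the trifluoromethoxy member, N6-C7 at the transition state of the trifluoromethoxy member, 2.17 Å, is longer than N4-C1, 2.12 Å, and N4-C1 and N6-C7 are about equally far along at the transition state of the trifluoromethoxy member. Within the nitro member, N6-C7 at the transition state of the nitro member, 2.07 Å, is shorter than N4-C1, 2.17 Å. Across the pair, the two members are about the same in the mean share of their change in bond order that the two forming bonds have made and the synchronicity, all at the transition state, and the transition state is early in both members.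

The products remain to be compared. At the end of the step, the reaction energy in electronic energy between the separate, relaxed molecules of the two sides at ωB97M-V/def2-TZVP//B3LYP-D3(BJ)/def2-SVP in the gas phase for the nitro member, -29.2 kcal/mol, is higher than that for the trifluoromethoxy member, -30.5 kcal/mol.

Which of the distances at the transition state goes with the barrier in this pair?

In this pair the lower barrier in electronic energy above the separated molecules at ωB97M-V/def2-TZVP//B3LYP-D3(BJ)/def2-SVP in the gas phase goes with the shorter N6-C7 distance at the transition state.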